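A: The forecaster had the structures and the changing bonds to work from. It saw no number from the calculation.

B: Then draw the step for me.

A: The reaction as drawn is `C(N[C@@H](/[CH:8]=[N:6]\c1ccc(F)cc1)CC(C)(C)C)(=O)OC(C)(C)C.C1C[C@@H]([C:11]([OH:1])=O)[N:7](C1)[C:9]1=[CH:2]CCCC1>>[NH:6](c1ccc(F)cc1)[C@@H:8]([C@@H:2]1/[C:9](CCCC1)=[N+:7]1/CCC[C@H]1[C:11]([O-:1])=O)[C@@H](CC(C)(C)C)NC(=O)OC(C)(C)C`. The change drawn is an addition of a proline enamine to an imine. Two bonds form, C8-C2 and N6-H1, and H1-O1 breaks. The product bears a formal positive charge on N7 and a formal negative charge on O1.

B: What did the forecaster make of the proton?

A: The forecaster reasoned that attack with no acid present would place a strongly basic anionic charge on N6. It expected the acid to deliver H1 to N6 as C8-C2 developed. The forecaster reasoned that N6 would gain electron density and become far more basic than O1. It thought the fluorophenyl ring would reduce that basicity somewhat. It expected the proton to sit closer to N6 than to O1. It also expected a short, strong hydrogen bridge in the gas phase. The oxygen-hydrogen distance should be clearly stretched. The nitrogen-hydrogen distance should be longer than in a finished bond.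

B: And the height of the barrier?

A: The forecaster reasoned that the two partners would gain stabilisation from the acid's contact with the imine and from dispersion. It expected the intrinsic climb to be of similar size, because charge separation should be poorly stabilised in the gas phase. It thought the side chain next to C8 would add a small penalty. The forecaster concluded that these effects would nearly cancel.

B: What stands behind the calculated numbers?

A: OrbMol v2 (a neural network potential) provided energies and structures. Barriers count from the separated molecules, as gas-phase electronic energy. The barrier rests on one starting conformer.

B: What about the energy of the whole step?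

A: For the two sides the calculation gives a -19.4 kcal/mol reaction energy between the isolated, relaxed molecules of both sides.

B: How high is the climb?

A: This step has a barrier that comes to 7.0 kcal/mol. The blind forecast of 3.0 kcal/mol for the barrier came out 4.0 kcal/mol too low.

B: What do the bonds look like at the transition state?

A: Bond orders are of Wiberg's kind, by GFN2-xTB. The three bonds that form or break appear as C8-C2 with a bond order of 0.30 at the saddle point, N6-H1 with a bond order of 0.81 and H1-O1 with a bond order of 0.08. The enamine part has C9-C2 with a bond order of 1.44 and N7-C9 with a bond order of 1.32. The imine and the acid have C8-N6 with a bond order of 1.41 and O1-C11 with a bond order of 1.46.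

B: And the length of the forming carbon-carbon bond?

A: The optimised structures have C8-C2 at 2.35 Å in the transition state and C8-C2 at 1.56 Å at the path's product end.

B: Now the acid side of the proton.

A: There the calculation gives H1-O1 at 0.99 Å at the path's reactant end and H1-O1 at 1.69 Å in the transition structure. The guess of 1.32 Å for H1-O1 proved 0.37 Å too short.

B: And the nitrogen side?

A: The computed geometries give an N6-H1 distance of 1.01 Å in the path's last minimum and N6-H1 at 1.05 Å at the saddle. The forecast of 1.17 Å for N6-H1 was 0.12 Å too long. The potential approximates ωB97M-V with def2-TZVPD. The energy of the saddle point was lowered by three tenths of a kcal/mol, to agree with DFT on similar steps. Zero-point energy is missing from the electronic energies, while a hydrogen moves in this step. A hydrogen bond that is not drawn joins a hydrogen on nitrogen of the substrate to a carbonyl oxygen of the cyclohexanone proline enamine at the end.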